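`Cl[C:3]([CH:8]=[CH2:5])=[CH2:7].C1CC[C:6](=[S:9])CC1`

Take C5-C6 and C7-S9, the two bonds you have to make in this reaction: `Cl[C:3]([CH:8]=[CH2:5])=[CH2:7].C1CC[C:6](=[S:9])CC1>>Cl[C:3]1=[CH:8][CH2:5][C:6]2(CCCCC2)[S:9][CH2:7]1`. As drawn, from left to right, this step is a hetero-Diels-Alder reaction of a diene with a thiocarbonyl compound.

What is the diene? The diene `[CH2:5]=[CH:8][C:3](=[CH2:7])Cl` is an open chain of four carbons, C7, C3, C8 and C5, with double bonds at C7-C3 and C8-C5 and a chlorine on C3. And its partner? The thiocarbonyl compound `[S:9]=[C:6]1CCCCC1` is cyclohexanethione, a six-membered carbon ring in which C6 carries a double bond to S9. What sits at the reacting atoms? C5 and C7 are methylene ends, each with two hydrogens; C6 bears two carbons of its ring; S9 is bonded to C6 alone. What is new on the product side? C5-C6 forms, joining one diene end to the thiocarbonyl carbon, and C7-S9 forms, joining the other end to sulfur. What is gone? C3-C7 drops to a single bond, C5-C8 drops to a single bond and C6-S9 drops to a single bond, while C8-C3 rises to a double bond. The product `Cl[C:3]1=[CH:8][CH2:5][C:6]2(CCCCC2)[S:9][CH2:7]1` is a single molecule with a new six-membered ring of C3, C8, C5, C6, S9 and C7. You see C6 as the spiro atom shared with the cyclohexane ring, and the chlorine on C3, at one end of the double bond to C8.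

Electronic energies in the gas phase are used throughout; both levels are run on one set of geometries, from B3LYP-D3(BJ)/def2-SVP; by reaction energy is meant the difference between the separate, relaxed molecules of the two sides. This step's reaction energy reads -38.3 kcal/mol at B3LYP-D3(BJ)/def2-SVP and -32.6 kcal/mol at B3LYP-D3(BJ)/def2-TZVP; that is a shift of +5.7 kcal/mol. Within the class, over 160 counted steps, the median shift is +5.4 kcal/mol, with eight of ten between +4.4 kcal/mol and +6.3 kcal/mol; this step, one of those counted, lies inside that span. On a further step of the class, add 5.4 kcal/mol to the value at B3LYP-D3(BJ)/def2-SVP, and the result estimates that step's reaction energy at B3LYP-D3(BJ)/def2-TZVP; 1.0 kcal/mol is the margin, that span's farthest reach from its median; the margin tells how well the one level can stand in for the other in this class, not how accurate either is. For this step the rule yields -38.3 kcal/mol plus 5.4 kcal/mol, that is -32.9 kcal/mol; the value computed at B3LYP-D3(BJ)/def2-TZVP is -32.6 kcal/mol, 0.3 kcal/mol away, inside the margin; without the median shift the two values lie 5.7 kcal/mol apart. B3LYP-D3(BJ)/def2-TZVP puts this step's reaction energy too high: on the same geometries ωB97M-V/def2-TZVP gives -40.6 kcal/mol.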